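Look at what hangs on the reacting atoms in `C[Si](C)(C)/[CH:6]=[CH:2]/[CH:8]=[CH2:1].FC(F)[CH:9]=[O:4]>>C[Si](C)(C)[C@@H:6]1[CH:2]=[CH:8][CH2:1][O:4][C@H:9]1C(F)F`. C6, one end of the four-carbon chain, carries a trimethylsilyl group, while the other end, C1, is a bare methylene end. In the aldehyde, C9 carries a difluoromethyl group and a hydrogen and is double-bonded to O4. Two bonds form, C6-C9 and C1-O4, and the product as drawn has a six-membered ring made of C6, C2, C8, C1, O4 and C9. The carbon with the silicon group and the carbon with the difluoromethyl group end up as neighbours in that ring. In the same step C9-O4 drops to a single bond, C6-C2 and C8-C1 drop to single bonds, and C2-C8 rises to a double bond.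

As drawn, from left to right, this step is a hetero-Diels-Alder reaction of a diene with a heterodienophile.

The saddle point and the minima on both sides were optimised at B3LYP-D3(BJ)/def2-SVP. At the saddle point the reacting atoms C6, C2, C8, C1, O4 and C9 form a ring, and the arrangement is exo. Every other level here is a single-point energy on those same structures. A chemist planning this reaction wants a figure to work with, and two questions stay open. How high is the barrier? How far does that figure differ from one level to the next while the structures stay put?

Unless the sentence names something else, read every energy as electronic energy at B3LYP-D3(BJ)/def2-SVP in the gas phase and every barrier as measured from the separated molecules.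

Start with the shifts, and with the two levels closest in name to the geometry's own. In electronic energy in the gas phase, the change from B3LYP-D3(BJ)/def2-SVP to B3LYP/def2-SVP//B3LYP-D3(BJ)/def2-SVP raises the barrier, counted from the separated molecules, by 10.3 kcal/mol. The basis set alone changes in the next one. In electronic energy in the gas phase, the change from B3LYP-D3(BJ)/def2-SVP to B3LYP-D3(BJ)/6-31G(d)//B3LYP-D3(BJ)/def2-SVP moves the barrier, counted from the separated molecules, by 0.7 kcal/mol: the two values count as about the same. Now a different functional and a different basis set come in at once. In electronic energy in the gas phase, the change from B3LYP-D3(BJ)/def2-SVP to PBE0-D3(BJ)/def2-TZVP//B3LYP-D3(BJ)/def2-SVP raises the barrier, counted from the separated molecules, by 4.7 kcal/mol. The last two levels share a functional and differ in basis set. In electronic energy in the gas phase, the change from B3LYP-D3(BJ)/def2-SVP to ωB97X-D/6-311+G(d,p)//B3LYP-D3(BJ)/def2-SVP raises the barrier, counted from the separated molecules, by 9.0 kcal/mol. In electronic energy in the gas phase, the change from B3LYP-D3(BJ)/def2-SVP to ωB97X-D/def2-SVP//B3LYP-D3(BJ)/def2-SVP raises the barrier, counted from the separated molecules, by 4.9 kcal/mol.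

Now the barriers themselves, in the same order. One set of structures, the saddle point and the minima on both sides as optimised at B3LYP-D3(BJ)/def2-SVP, gives a barrier in electronic energy above the separated molecules in the gas phase of 12.3 kcal/mol at B3LYP-D3(BJ)/def2-SVP, 22.6 kcal/mol at B3LYP/def2-SVP, 11.6 kcal/mol at B3LYP-D3(BJ)/6-31G(d), 17.0 kcal/mol at PBE0-D3(BJ)/def2-TZVP, 21.3 kcal/mol at ωB97X-D/6-311+G(d,p) and 17.2 kcal/mol at ωB97X-D/def2-SVP.

And what does the whole step give back, taking the levels in that order again? The step has a reaction energy that comes to -33.6 kcal/mol in electronic energy between the separate, relaxed molecules of the two sides at B3LYP-D3(BJ)/def2-SVP in the gas phase. Next to that stands a reaction energy that comes to -23.6 kcal/mol in electronic energy between the separate, relaxed molecules of the two sides at B3LYP/def2-SVP//B3LYP-D3(BJ)/def2-SVP in the gas phase. Then comes a reaction energy that comes to -32.2 kcal/mol in electronic energy between the separate, relaxed molecules of the two sides at B3LYP-D3(BJ)/6-31G(d)//B3LYP-D3(BJ)/def2-SVP in the gas phase. The calculation also has a reaction energy that comes to -35.0 kcal/mol in electronic energy between the separate, relaxed molecules of the two sides at PBE0-D3(BJ)/def2-TZVP//B3LYP-D3(BJ)/def2-SVP in the gas phase. Beside these stands a reaction energy that comes to -32.1 kcal/mol in electronic energy between the separate, relaxed molecules of the two sides at ωB97X-D/6-311+G(d,p)//B3LYP-D3(BJ)/def2-SVP in the gas phase. Finally there is a reaction energy that comes to -39.0 kcal/mol in electronic energy between the separate, relaxed molecules of the two sides at ωB97X-D/def2-SVP//B3LYP-D3(BJ)/def2-SVP in the gas phase.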